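`Br/[CH:4]=[CH:2]/[CH:5]=[CH2:8].CN(C)C(=O)C[CH:6]=[O:1]`

The structures as drawn place the bromine on C4, at one end of the diene, and leave C8 at the other end as a plain methylene. The aldehyde carbon C6 carries a second methylene, and this one bears the group under study. For the dimethylcarbamoyl member the reaction is drawn as `Br/[CH:4]=[CH:2]/[CH:5]=[CH2:8].CN(C)C(=O)C[CH:6]=[O:1]>>CN(C)C(=O)C[C@@H:6]1[CH2:8][CH:5]=[CH:2][C@H:4](Br)[O:1]1`. The 3-fluorophenyl member takes `O=CCc1cccc(F)c1` as its aldehyde partner, and the diene stays as it was. The two members share the diene, the bromine and the aldehyde function, and differ in that one group alone.

Two bonds form, C8-C6 and C4-O1, and a six-membered ring closes. C5-C2 rises to a double bond, and C4-C2, C5-C8 and C6-O1 drop to single bonds. The changed group stands on the methylene attached to C6, one atom removed from that reacting carbon, and no bond to the group forms or breaks.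

What does a change at this remove do to the barrier? Does it reach C6, and through C6 the new bond to C8? Does anything of it arrive at C4, across the ring? Unless the sentence names something else, read every energy as electronic energy at ωB97M-V/def2-TZVP on geometries from B3LYP-D3(BJ)/def2-SVP in the gas phase and every barrier as measured from the separated molecules. For the barrier itself, from the dimethylcarbamoyl member to the 3-fluorophenyl member the barrier in electronic energy above the separated molecules at ωB97M-V/def2-TZVP//B3LYP-D3(BJ)/def2-SVP in the gas phase goes down by 1.1 kcal/mol, from 23.9 kcal/mol to 22.8 kcal/mol.

Now the two transition states, each endo, with the reacting atoms in a ring of six. By bond order is meant the Wiberg bond order in the IAO basis, by charge the IAO charge, at B3LYP-D3(BJ)/def2-SVP. C6 is the reacting atom that carries the methylene with the changed group. How far has C8-C6 come in each member, how far C4-O1, and what charges sit on the four atoms of these bonds? The two members are about the same in the share of its change in bond order that C8-C6 has made, the share of its change in bond order that C4-O1 has made, the charge on C8, the charge on C4, the charge on C6 and the charge on O1, all at the transition state.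

Which of the two new bonds has come further within each member? At the transition state of the dimethylcarbamoyl member, C4-O1 is less advanced than C8-C6, and at the transition state of the 3-fluorophenyl member, C4-O1 is less advanced than C8-C6. As for the place of the saddle point along the path, the transition state is early in both members.

The step ends in the six-membered ring that bears the bromine, and for this end point the reaction energy in electronic energy between the separate, relaxed molecules of the two sides at ωB97M-V/def2-TZVP//B3LYP-D3(BJ)/def2-SVP in the gas phase for the 3-fluorophenyl member, -31.9 kcal/mol, is higher than that for the dimethylcarbamoyl member, -33.5 kcal/mol. The method that produced the geometries offers its own view of the barrier: the barrier in electronic energy above the separated molecules at B3LYP-D3(BJ)/def2-SVP in the gas phase for the dimethylcarbamoyl member, 18.8 kcal/mol, is higher than that for the 3-fluorophenyl member, 16.2 kcal/mol.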